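Notes to self on a pair that differs in one group. Start from the drawn structures. The hydroxy member is `N/[C:8](N[CH:4]=O)=[CH:6]\O`, the amino member is `N/[CH:6]=[C:8](\N)N[CH:4]=O`. In both, C8 carries an amino group and the formamide nitrogen, and C8 is double-bonded to C6. C4 is the formyl carbon, bonded to H4, to its oxygen and to that same nitrogen. The varied group sits directly on C6, an atom that takes up a bond in the step.

What has to happen, hydroxy case written out: `N/[C:8](N[CH:4]=O)=[CH:6]\O>>N[C:8]1([CH2:6]O)N[C:4]1=O`. The C4-H4 bond breaks, the C6-H4 bond forms, the C8-C4 bond forms, and C8-C6 drops to a single bond. The product holds a three-membered lactam ring made of C8, the nitrogen and C4. At the transition state the reacting atoms C4, H4, C6 and C8 form a ring of four atoms.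

Open questions. How high is the barrier in each member? Which of the changing bonds answers to the swap on C6, and how far?

Convention for energies: unless something else is named, an energy here is an electronic energy at ωB97M-V/def2-TZVP on geometries from B3LYP-D3(BJ)/def2-SVP in the gas phase, and a barrier is counted from the minimum at the reactant end of the path. For the swap itself, from the amino member to the hydroxy member the barrier in electronic energy above the minimum at the reactant end of the path at ωB97M-V/def2-TZVP//B3LYP-D3(BJ)/def2-SVP in the gas phase goes up by 3.6 kcal/mol, from 91.2 kcal/mol to 94.8 kcal/mol.

Now the transition states. For the wording, by bond order is meant the Wiberg bond order in the IAO basis, at B3LYP-D3(BJ)/def2-SVP. The group stands on C6. The bond to ask about at that atom is C6-H4: the share of its change in bond order that C6-H4 has made at the transition state of the hydroxy member, 44%, is larger than that at the transition state of the amino member, 37%. H4 comes from C4, and for that bond the share of its change in bond order that C4-H4 has made at the transition state of the hydroxy member, 53%, is larger than that at the transition state of the amino member, 46%. Then the ring closure at the neighbouring carbon: the share of its change in bond order that C8-C4 has made at the transition state of the amino member, 85%, is larger than that at the transition state of the hydroxy member, 72%.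

Inside each member: C8-C4 is further along than C4-H4 at the transition state of the hydroxy member. In the other, at the transition state of the amino member, C8-C4 is further along than C4-H4, and at the transition state of the amino member, C6-H4 is less advanced than C8-C4.

How evenly do the bonds change? Computed, the synchronicity at the transition state of the hydroxy member, 0.86, is larger than that at the transition state of the amino member, 0.74. Averaged over the bonds, the mean share of their change in bond order that the three forming and breaking bonds have made at the transition state of the amino member, 56%, and that at the transition state of the hydroxy member, 56%, are about the same, and the transition state is central in both members.

Where the step ends: the reaction energy in electronic energy between the minima at the two ends of the path at ωB97M-V/def2-TZVP//B3LYP-D3(BJ)/def2-SVP in the gas phase for the hydroxy member, 27.5 kcal/mol, is lower than that for the amino member, 28.8 kcal/mol.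

Which bond's share goes along with the barrier in this pair?

In this pair the lower barrier in electronic energy above the minimum at the reactant end of the path at ωB97M-V/def2-TZVP//B3LYP-D3(BJ)/def2-SVP in the gas phase goes with the larger share of its change in bond order that C8-C4 has made at the transition state.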